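`Br[c:11]1[n:4][n:6][cH:2][n:7][n:5]1.C[C:9]#[CH:1]>>C[C:9]1=[CH:1][C@:11]2(Br)[N:4]=[N:6][C@H:2]1[N:7]=[N:5]2`

`Br[c:11]1[n:4][n:6][cH:2][n:7][n:5]1.[CH:1]#[CH:9]>>Br[C@@:11]12[N:4]=[N:6][C@@H:2]([N:7]=[N:5]1)[CH:9]=[CH:1]2`

The two reactions drawn here belong to one class: read from left to right, each is a Diels-Alder reaction of an azine with an alkyne.

The single change between the two structures is the group on C9 of the alkyne: the methyl member carries a methyl group there, the hydrogen member a hydrogen atom. The methyl member's alkyne is propyne, whose terminal carbon C1 bears a hydrogen atom; the hydrogen member's alkyne is ethyne, with a hydrogen atom on each of C1 and C9. The azine is a bromotetrazine in both members, a six-membered ring of four nitrogen atoms and two carbon atoms. The ring runs C11, N4, N6, C2, N7, N5; C11 bears the bromine atom and C2 a hydrogen atom. Two bonds form, C11-C1 and C2-C9, and none breaks as drawn. C9 is one of the atoms that gains a bond, so the changed group sits directly on a reacting atom. C1-C9 drops to a double bond. N4-N6 and N5-N7 each rise to a double bond, while C11-N4, C11-N5, N6-C2 and N7-C2 each drop to a single bond. Each product is a bicycle with C11 and C2 as bridgeheads, joined by three bridges of two atoms each: N4-N6, N5-N7 and C1-C9.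

Every barrier below is an electronic energy in the gas phase; each structure is the one optimised at B3LYP-D3(BJ)/def2-SVP, whatever the level of its energy; which barrier is the lower is said only for gaps over 1.0 kcal/mol; a barrier means, for both members, the height above the separated molecules.

For the methyl member the barrier at B3LYP/def2-SVP is 21.5 kcal/mol, for the hydrogen member it is 20.3 kcal/mol; the gap is 1.2 kcal/mol, and the lower barrier is the hydrogen member's.

The methyl member's barrier stands at 13.5 kcal/mol and the hydrogen member's at 13.5 kcal/mol at B3LYP-D3(BJ)/def2-SVP; to the tenth there is no gap: too close to call.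

Between B3LYP/def2-SVP and B3LYP-D3(BJ)/def2-SVP the two barriers move by -8.0 kcal/mol (the methyl member) and -6.8 kcal/mol (the hydrogen member); the gap between the two, counted as the hydrogen member's barrier less the methyl member's, changes from -1.2 kcal/mol to 0.0 kcal/mol, by 1.2 kcal/mol.

Taking the counted pairs of the class together, 50 pairs of 50 reactions, a gap moves by 0.9 kcal/mol in the median where a barrier moves by 8.0 kcal/mol (sizes alone), and by 1.2 kcal/mol or less in eight pairs of ten; the order that is called at B3LYP/def2-SVP, in 28 pairs, stands at B3LYP-D3(BJ)/def2-SVP in 15, is turned round in none and is too close to call in 13; this pair is one of those counted.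

When a further pair of the class is taken up, the gap at B3LYP/def2-SVP carries over to B3LYP-D3(BJ)/def2-SVP as it is, within 1.2 kcal/mol in eight cases of ten; the barriers themselves move at least twice as far: 8.0 kcal/mol in the median against 0.9 kcal/mol; none of these numbers says how accurate either level is.

For this pair the gap's move is 1.2 kcal/mol: within the 1.2 kcal/mol that covers eight cases of ten; the pair's order, called at B3LYP/def2-SVP, comes too close to call at B3LYP-D3(BJ)/def2-SVP.

How often such an estimate holds was counted on some computed cases of the class; for further cases it may hold less often.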